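In `C[C:3](C)=[N+:2](CC#N)[B-:5](F)(F)[CH2:8][CH:6]=[CH2:9]>>C[C:3](C)([CH2:9][CH:6]=[CH2:8])[N:2](CC#N)[B:5](F)F`, C9-C3 has to be made and C8-B5 has to be broken. The step drawn here, read from left to right, is a transfer of the allyl group from boron to the imine carbon within the adduct of an allylborane with an imine, over a ring of six, giving an aminoborane. The reactant `[CH2:9]=[CH:6][CH2:8][B-:5](F)(F)[N+:2](CC#N)=[C:3](C)C` carries a formal positive charge on N2 and a formal negative charge on B5, and these two atoms are bonded to each other. Besides N2, B5 bears two fluorines and the allyl group, held through its methylene end C8. The allyl chain runs from C8 through C6, the carbon with one hydrogen, to the terminal methylene C9, with a double bond between C6 and C9. N2 bears a cyanomethyl group and is joined by a double bond to C3, which bears two methyl groups. In the step, C9-C6 drops to a single bond, C6-C8 rises to a double bond, and N2-C3 drops to a single bond. The product `[CH2:8]=[CH:6][CH2:9][C:3](C)(C)[N:2](CC#N)[B:5](F)F` is neutral as drawn. Its C3 has four neighbours: the two methyl carbons, N2 and C9. Its C8 is now the terminal methylene, and its B5 has three neighbours: the two fluorines and N2. Barriers are told in electronic energy, at B3LYP-D3(BJ)/def2-SVP; every structure stays as optimised in the gas phase; a solvent model changes the energy alone; every barrier is taken from the reactant at its lowest located minimum. The transition state computed for this step is a boat; the chair lies lower in energy. From the gas phase to a conductor-like polarizable continuum model of toluene this step's barrier goes from 16.9 kcal/mol to 18.7 kcal/mol, a shift of +1.8 kcal/mol with the change of medium. Across the 81 steps counted in this class, the same change of medium shifts the barrier by +1.2 kcal/mol in the median, and by +0.5 kcal/mol to +1.8 kcal/mol in eight of ten; this step is one of the counted; it lies at the upper edge of that span. Where a further step of this class comes in, the estimate of the barrier in the conductor-like model of toluene is the value in the gas phase plus 1.2 kcal/mol; the margin on that is 0.7 kcal/mol, the span's greatest distance from the median; the margin is on the shift alone, not on how true the continuum model is; with 0.7 kcal/mol of margin on 1.2 kcal/mol, eight cases of ten share the sign of the shift, while its size runs from +0.5 kcal/mol to +1.8 kcal/mol. For the step at hand, 16.9 kcal/mol plus 1.2 kcal/mol gives 18.1 kcal/mol, beside 18.7 kcal/mol computed in the conductor-like model of toluene, so that 0.6 kcal/mol lies between the two, inside the margin; with nothing added the gap would be 1.8 kcal/mol.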